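We stand at the reactant end of the path and put the molecule on the board as it lies there, `CCC[C:8]1=[CH:4][O:1][C:2]1(C)C`. The ring in this molecule has four atoms. Walking round it we pass O1, C2, C8 and C4, and come back to O1. C8 and C4 share the double bond. C8 carries the propyl chain, C2 carries the two methyl groups, and C4 carries one hydrogen. C2 has four single bonds: to O1, to C8 and to the two methyl carbons.

On the other side of the arrow we write `CCC[C:8]([CH:4]=[O:1])=[C:2](C)C`. The ring is gone in this drawing. C8 still carries the propyl chain, and C2 still carries its two methyl groups. In both drawings O1 is bonded to C4, and C4 to C8.

As drawn, from left to right, this step is a four-electron ring opening of a 2H-oxete.

Now we lay the two drawings side by side. O1-C2 breaks. O1-C4 rises to a double bond, C8-C2 rises to a double bond, and C4-C8 drops to a single bond.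

Two conventions go on the board next. Energies are given in electronic energy at B3LYP-D3(BJ)/def2-SVP in the gas phase, unless something else is named, and a barrier is counted from the minimum at the reactant end of the path. Bond orders are Wiberg bond orders in the IAO basis.

Our eye stays on O1-C2, the bond drawn as breaking. What do the energy and this bond look like partway along the stretch in which the bonds change? Once 49% of the stretch of the path in which the bonds change lies behind, the electronic energy at B3LYP-D3(BJ)/def2-SVP in the gas phase has come to 25.7 kcal/mol above the minimum at the reactant end of the path; O1-C2 measures 2.03 Å (bond order 0.50). Where along that stretch does O1-C2 reach the middle of its change? O1-C2 has made half of its change by 51% of the stretch of the path in which the bonds change.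

Where does the transition state lie? The transition state lies at 55% of that stretch. And how far has the bond change come at that saddle point? Judged by how far the bond change has come at the transition state, 56% (under 40% early, over 60% late), the transition state is central; the per cent of the stretch says where it lies on the way, which is another measure. The path runs in one stage.

How high is the transition state? The climb comes out as a 25.9 kcal/mol barrier above the minimum at the reactant end of the path, in electronic energy at B3LYP-D3(BJ)/def2-SVP in the gas phase. Beside it stands a 29.6 kcal/mol barrier above the minimum at the reactant end of the path, in electronic energy at ωB97M-V/def2-TZVP//B3LYP-D3(BJ)/def2-SVP in the gas phase.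

Past the transition state, what has become of O1-C2? Once 96% of the stretch of the path in which the bonds change lies behind, the electronic energy at B3LYP-D3(BJ)/def2-SVP in the gas phase has come to 16.4 kcal/mol above the minimum at the reactant end of the path; O1-C2 measures 2.40 Å (bond order 0.13). At 96% of that stretch the path is not yet at its end: the energy there lies 38.7 kcal/mol above the minimum at the product end of the path. The calculation gives a reaction energy of -22.3 kcal/mol between the minima at the two ends of the path, in electronic energy at B3LYP-D3(BJ)/def2-SVP in the gas phase.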